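`C[C:7]#[N+:1][N-:8]c1ccccc1.COC(=O)[CH:4]=[CH2:3]`

What happens, bond by bond, when these two molecules react?

Good question, and the place to start is with the bonds themselves. Two bonds have to form, C7-C3 and N8-C4, and you can find both in the reaction as drawn: `C[C:7]#[N+:1][N-:8]c1ccccc1.COC(=O)[CH:4]=[CH2:3]>>COC(=O)[C@@H:4]1[N:8](c2ccccc2)[N:1]=[C:7](C)[CH2:3]1`. As drawn, from left to right, this step is a 1,3-dipolar cycloaddition of a nitrile imine to an alkene.

Let us read the left side slowly. In the first molecule a chain runs from the methyl group through C7 to N1 and on to N8, and N8 carries the phenyl ring. C7 and N1 are joined by a triple bond, N1 bears a positive formal charge and N8 a negative one. In the second molecule C3 is the methylene end of a carbon-carbon double bond, and C4, the other end, carries the ester group.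

Now the right side. The product is a five-membered ring. Walking round it you meet C4, N8, N1, C7 and C3, and the formal charges are gone. So the two ends of the chain each take one end of the double bond: C7 goes to C3, and N8 goes to C4. Nothing is drawn as broken outright. C3-C4 drops to a single bond, and C7-N1 is drawn as a double bond in the ring. The methyl group stays on C7, the phenyl ring on N8 and the ester group on C4.

The drawing leaves open how the path runs between these two sides. The path runs in one stage. To follow it, we need two conventions. The setting, unless another is named: electronic energy, B3LYP-D3(BJ)/def2-SVP, the gas phase, with a barrier measured from the complex of the two partners. In the same way, by bond order is meant the Wiberg bond order in the IAO basis, by charge the IAO charge.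

Take the atom pairs of the two new bonds, C7 with C3 and N8 with C4. 26% of the way along the stretch of the path in which the bonds change, the electronic energy at B3LYP-D3(BJ)/def2-SVP in the gas phase lies 6.8 kcal/mol above the complex of the two partners; C7-C3 measures 2.36 Å (bond order 0.20), N8-C4 measures 2.56 Å (0.12).

Where does the transition state lie? The transition state is reached at 28% of the stretch of the path in which the bonds change. How high is it? The calculation finds a barrier of 6.9 kcal/mol at B3LYP-D3(BJ)/def2-SVP in the gas phase, in electronic energy, above the complex of the two partners. Beside it stands a barrier of 8.4 kcal/mol at ωB97M-V/def2-TZVP//B3LYP-D3(BJ)/def2-SVP in the gas phase, in electronic energy, above the complex of the two partners.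

How early or late is this transition state? Early or late is judged here by the bond orders: on average the two forming bonds have come 19% of their way at the transition state (early under 40%, late over 60%), which makes it early; the place on the way, in per cent of the stretch, is a second measure.

Do the two bonds change together, or one after the other? Along the path N8-C4 lags behind C7-C3. In numbers, C7-C3 has made half of its change by 43% of the stretch of the path in which the bonds change, and N8-C4 has made half of its change by 64% of that stretch.

Now return to C7-C3 and N8-C4. 99% of the way along the stretch of the path in which the bonds change, the electronic energy at B3LYP-D3(BJ)/def2-SVP in the gas phase lies 39.3 kcal/mol below the complex of the two partners; C7-C3 measures 1.52 Å (bond order 0.98), N8-C4 measures 1.64 Å (0.87).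

From the point at 99% of that stretch the energy has 11.2 kcal/mol yet to fall to the minimum at the product end of the path. Computed from end to end, the step has a -50.5 kcal/mol reaction energy at B3LYP-D3(BJ)/def2-SVP in the gas phase, in electronic energy, between the minima at the two ends of the path.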